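`COC(=O)C[N-:1]/[N+:5](C)=[N:7]/C.C[CH:6]=[CH2:4]`

How high is the barrier of this step, and how do I read it from the structures?

Start with the ring in which the bonds change: at the saddle point it has five reacting atoms, N1, N5, N7, C4 and C6, and they come from this reaction as drawn: `COC(=O)C[N-:1]/[N+:5](C)=[N:7]/C.C[CH:6]=[CH2:4]>>COC(=O)C[N:1]1[N:5](C)[N:7](C)[CH2:4][C@@H:6]1C`. The step drawn here, read from left to right, is a 1,3-dipolar cycloaddition of an azimine to an alkene.

The azimine `C/[N:7]=[N+:5](\C)[N-:1]CC(=O)OC` is an open chain of three nitrogens. N1 is an end of the chain: it carries the formal negative charge and a methylene group, and that methylene group leads on to the methyl ester group. N5 is the middle atom, with the formal positive charge and a methyl group. N7 is the other end, with a methyl group of its own and a double bond to N5. The alkene `[CH2:4]=[CH:6]C` has its double bond between C6, which bears a methyl group and one hydrogen, and C4, a methylene end. The methyl group on C6 is the reference group, and the saddle point is endo.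

Two bonds form, N7-C4 and N1-C6. N7-N5 drops to a single bond, and C4-C6 drops to a single bond. What is new in the product is a ring of three nitrogens and two carbons, free of formal charges, with a defined stereocentre at C6.

One level throughout, B3LYP-D3(BJ)/def2-SVP, geometries and harmonic frequencies included; 298.15 K, ideal gases at 1 atm each; in this class two molecules meet at the saddle point; each barrier is taken from the separated molecules. Zero-point energy, thermal enthalpy and entropy all change on the way up; the first two changes, and minus the temperature times the third, make the electronic barrier a free energy of activation. For this step the calculation gives 21.4 kcal/mol in electronic energy and 35.8 kcal/mol in free energy: its correction is +14.4 kcal/mol. The entropy term alone comes to +13.6 kcal/mol: at the saddle point two molecules move as one unit, and free motion has turned into vibration. In the 198 steps counted for this class the median correction is +15.4 kcal/mol, four in five from +14.1 kcal/mol to +16.4 kcal/mol; this step's correction lies inside that range. With only the electronic barrier of a further step in hand: add 15.4 kcal/mol, keep 1.3 kcal/mol as margin; at least four of five counted steps lay inside. On this step the rule predicts 36.8 kcal/mol, the calculation finds 35.8 kcal/mol, 1.0 kcal/mol away, inside the margin.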